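A: Here is the problem. Take the step `C=[C:5]=[CH:9][C:4](N)(O)[O:7]C>>C=[C:5]([O:7]C)/[CH:9]=[C:4](\N)O`. How high is the barrier, and what is the reaction energy? For the convention, barriers are counted from the reactant as the data set optimised it on its own; unless something else is named they are given in electronic energy, in the gas phase, at B3LYP-D3/TZVP. The RGD1 data set reports no path followed from this saddle point at a DFT level; it assigned the saddle point to this reaction with a trained classifier; the energies, at B3LYP-D3/TZVP, are the set's own, and the bond orders and charges are ours, at B3LYP-D3(BJ)/def2-SVP on the set's geometries. The data set lists this step in the opposite direction: the side told here as the reactant is the one that it lists as the product, and the barrier told here is counted from the data set's own energies of the saddle point and of that side.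

B: Read me the reactant before anything else.

A: The reactant is `C=[C:5]=[CH:9][C:4](N)(O)[O:7]C`. C4 is a saturated carbon that bears an amino group, a hydroxyl group and the methoxy oxygen O7. Its fourth bond goes to C9, and C9 is one end of an allene whose middle carbon is C5.

B: And the product?

A: The product is `C=[C:5](/[CH:9]=[C:4](\N)O)[O:7]C`. O7 with its methyl group sits on C5. C4 keeps the amino and hydroxyl groups and is drawn with a double bond to C9. The terminal methylene group on C5 is a double bond on both sides.

B: So which bonds change?

A: C4-O7 breaks and C5-O7 forms. Between them, C4-C9 rises to a double bond and C5-C9 drops to a single bond. The methoxy group is shifted from one end of a three-carbon unit to the other.

B: Which atoms make up the reacting ring at the saddle point?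

A: C4, C9, C5 and O7, a ring of four atoms. O7 is held between two carbons that are both bonded to C9.

B: Then the open questions are these. How far is O7 from each carbon at the saddle point? How much bonding does it keep to each? Has the carbon frame changed its bond orders there? Where does the saddle point lie between the two sides?

A: Distances come first in my list. The calculation finds that C4-O7 at the transition state, 2.04 Å, is longer than C5-O7, 1.91 Å.

B: Before bond orders, say what they mean.

A: Here charges are IAO charges and bond orders are Wiberg bond orders in the IAO basis, at B3LYP-D3(BJ)/def2-SVP on the data set's geometries. At the saddle point the calculation gives C4-O7 with a bond order of 0.31 at the transition state and C5-O7 with a bond order of 0.41.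

B: As shares of each bond's change?

A: On that measure, C4-O7 has made 66% of its change in bond order, and C5-O7 has made 40% of its change in bond order.

B: What of the two carbon-carbon bonds in the ring?

A: The calculation gives C4-C9 with a bond order of 1.06 and C5-C9 with a bond order of 1.61.

B: With O7 held by two partial bonds, where does the charge sit?

A: The calculation puts -0.51 e on O7, 0.47 e on C4 and 0.18 e on C5.

B: And the position of the saddle point between the two sides?

A: On the average measure, the two forming and breaking bonds have made 53% of their change in bond order on average, and the transition state is central.

B: Now the energy. How high is a four-membered saddle point of this kind for this molecule?

A: The calculation gives a barrier in electronic energy at B3LYP-D3/TZVP in the gas phase (above the reactant as the data set optimised it on its own) that comes to 40.7 kcal/mol.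

B: How do the two sides compare in energy?

A: For that the calculation gives a reaction energy in electronic energy at B3LYP-D3/TZVP in the gas phase (between the molecules of the two sides, each as the data set optimised it on its own) that comes to -18.4 kcal/mol.

B: And the way back?

A: The back reaction meets a reverse barrier in electronic energy at B3LYP-D3/TZVP in the gas phase (above the product as the data set optimised it on its own) that comes to 59.1 kcal/mol.

Answer: a barrier of 40.7 kcal/mol in electronic energy at B3LYP-D3/TZVP in the gas phase (above the reactant as the data set optimised it on its own); a reaction energy of -18.4 kcal/mol in electronic energy at B3LYP-D3/TZVP in the gas phase (between the molecules of the two sides, each as the data set optimised it on its own).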